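`CCC(=O)[C@H:2]1[CH2:6][C:1](C(F)(F)F)=[N:9]1`

What does exchanging one group on C2 do to the opening of a four-membered ring? The propanoyl member starts from `CCC(=O)[C@H]1CC(C(F)(F)F)=N1` and the 4-cyanophenyl member from `N#Cc1ccc([C@H]2CC(C(F)(F)F)=N2)cc1`; each is a four-membered ring of three carbons and one nitrogen, and each carries a trifluoromethyl group. The labelled reactions are `CCC(=O)[C@H:2]1[CH2:6][C:1](C(F)(F)F)=[N:9]1>>CCC(=O)/[CH:2]=[N:9]/[C:1](C(F)(F)F)=[CH2:6]` and `N#Cc1ccc([C@H:2]2[CH2:6][C:1](C(F)(F)F)=[N:9]2)cc1>>N#Cc1ccc(/[CH:2]=[N:9]/[C:1](C(F)(F)F)=[CH2:6])cc1`. In both, C6-C2 breaks, C6-C1 rises to a double bond, N9-C2 rises to a double bond and C1-N9 drops to a single bond, and the ring becomes an open chain. The group that varies stands on C2 itself, an atom that loses a bond in this step; the trifluoromethyl group on C1 stays in both. Three questions are open. How high is the barrier in each member? What does the breaking bond look like at each transition state? Where does each step end?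

As a convention, unless something else is named, an energy here is an electronic energy at ωB97M-V/def2-TZVP on geometries from B3LYP-D3(BJ)/def2-SVP in the gas phase, and a barrier is counted from the reactant at its lowest located minimum. For the ring opening, going from the propanoyl member to the 4-cyanophenyl member lowers the barrier in electronic energy above the reactant at its lowest located minimum at ωB97M-V/def2-TZVP//B3LYP-D3(BJ)/def2-SVP in the gas phase by 4.6 kcal/mol, from 35.5 kcal/mol to 30.9 kcal/mol. The next bond to ask about is C6-C2, the bond drawn as breaking, with C2 as the carbon that bears the varied group. How long is C6-C2 at the transition state, and how much of its change in bond order has it made? Bond orders are Wiberg bond orders in the IAO basis, at B3LYP-D3(BJ)/def2-SVP. In the calculation, the two members are about the same in the C6-C2 distance and the share of its change in bond order that C6-C2 has made, all at the transition state. Across the path as a whole, the transition state is central in both members. The propanoyl member has an s-trans transition state: the oxygen of the non-reacting carbonyl group on C2 stands on the side of its bond to C2 away from the forming double bond N9-C2.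

The step ends at `C=C(/N=C/C(=O)CC)C(F)(F)F` for the propanoyl member and at `C=C(/N=C/c1ccc(C#N)cc1)C(F)(F)F` for the 4-cyanophenyl member. For these open chains, the reaction energy in electronic energy between the separate, relaxed molecules of the two sides at ωB97M-V/def2-TZVP//B3LYP-D3(BJ)/def2-SVP in the gas phase for the propanoyl member, -4.0 kcal/mol, is higher than that for the 4-cyanophenyl member, -7.6 kcal/mol. The calculation also holds a second comparison of the two barriers: the barrier in electronic energy above the reactant at its lowest located minimum at B3LYP-D3(BJ)/def2-SVP in the gas phase for the propanoyl member, 31.7 kcal/mol, is higher than that for the 4-cyanophenyl member, 26.5 kcal/mol.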